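`FC(F)[C:2]1=[CH:3][C:10](=[O:5])[C:4](=[O:6])[O:1]1`

Look at what hangs on the ring before anything else. Both starting materials are five-membered rings built from O1, C2, C3, C10 and C4. C4 carries the carbonyl oxygen O6, C10 carries the carbonyl oxygen O5, and a double bond joins C2 to C3. The one thing that differs is the group on C2: difluoromethyl in `[O:5]=[C:10]1[CH:3]=[C:2](C(F)F)[O:1][C:4]1=[O:6]` and 4-methoxyphenyl in `COc1ccc([C:2]2=[CH:3][C:10](=[O:5])[C:4](=[O:6])[O:1]2)cc1`. The step itself pulls C4 out of the ring: O1-C4 and C4-C10 both break, and C4 leaves with O6 as carbon monoxide. What remains is an open chain, in which O1-C2 rises to a double bond, C3-C2 drops to a single bond and C10-C3 rises to a double bond, while in the carbon monoxide C4-O6 rises to a triple bond. The varied group therefore sits directly on a reacting atom, C2, though C2 is in neither breaking bond.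

The forecaster pictured C2 going short of electrons as O1 took on carbonyl character. A 4-methoxyphenyl group should feed electrons into that carbon and should ease the transition state relative to the closed ring. The difluoromethyl group would pull electrons away from C2 and would offer no conjugation with the new carbonyl. The forecaster concluded that the 4-methoxyphenyl member would have the lower barrier, and it also guessed how wide the gap would be.

Energies are given in electronic energy at ωB97M-V/def2-TZVP//B3LYP-D3(BJ)/def2-SVP in the gas phase, unless something else is named, and a barrier is counted from the reactant at its lowest located minimum. The blind forecast that the 4-methoxyphenyl member would have the lower barrier does not hold: the barrier in electronic energy above the reactant at its lowest located minimum at ωB97M-V/def2-TZVP//B3LYP-D3(BJ)/def2-SVP in the gas phase for the 4-methoxyphenyl member, 28.7 kcal/mol, is higher than that for the difluoromethyl member, 24.6 kcal/mol. On the width of the gap, the blind forecast of 2.5 kcal/mol for the gap by which the 4-methoxyphenyl member would lie below the other, both barriers taken in electronic energy above the reactant at its lowest located minimum at ωB97M-V/def2-TZVP//B3LYP-D3(BJ)/def2-SVP in the gas phase, came out 6.6 kcal/mol too large. Going from difluoromethyl to 4-methoxyphenyl on C2, the barrier in electronic energy above the reactant at its lowest located minimum at ωB97M-V/def2-TZVP//B3LYP-D3(BJ)/def2-SVP in the gas phase of the 4-methoxyphenyl member lies 4.1 kcal/mol above that of the difluoromethyl member.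

Now to the transition state of each member, where the bonds can be taken one at a time. The bond orders are of Wiberg's kind, in the IAO basis, at B3LYP-D3(BJ)/def2-SVP. O1-C4 is the breaking bond that starts at O1, and O1 is joined to C2. The two members are about the same in the mean share of their change in bond order that the two breaking bonds have made and the share of its change in bond order that O1-C4 has made, all at the transition state. The other breaking bond is C4-C10. At this bond, the share of its change in bond order that C4-C10 has made at the transition state of the difluoromethyl member, 53%, is smaller than that at the transition state of the 4-methoxyphenyl member, 61%. Within the difluoromethyl member, at the transition state of the difluoromethyl member, O1-C4 is further along than C4-C10. For the evenness of the whole change, the synchronicity at the transition state of the 4-methoxyphenyl member, 0.89, is larger than that at the transition state of the difluoromethyl member, 0.82. As for the position on the path, the transition state is late in both members.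

At the end of the step stand the open chain and carbon monoxide, and there the reaction energy in electronic energy between the separate, relaxed molecules of the two sides at ωB97M-V/def2-TZVP//B3LYP-D3(BJ)/def2-SVP in the gas phase for the 4-methoxyphenyl member, 15.1 kcal/mol, is higher than that for the difluoromethyl member, 9.9 kcal/mol. A second pair of barriers closes the comparison: the barrier in electronic energy above the reactant at its lowest located minimum at B3LYP-D3(BJ)/def2-SVP in the gas phase for the difluoromethyl member, 23.9 kcal/mol, is lower than that for the 4-methoxyphenyl member, 29.2 kcal/mol.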